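`o1[cH:4][cH:7][cH:8][cH:6]1.C[C:1]([N+](=O)[O-])=[CH2:5]`

Two new carbon-carbon bonds have to be made here: C4-C5 forms and C6-C1 forms. They tie the two carbons next to the ring oxygen of the furan `[cH:8]1[cH:7][cH:4]o[cH:6]1` to the two alkene carbons of the nitroalkene `[CH2:5]=[C:1](C)[N+](=O)[O-]`. C1 is the alkene carbon that carries both the methyl group and the nitro group, and C5 is the plain methylene end. Inside the furan, C4-C7 drops to a single bond and C8-C6 drops to a single bond, while C7-C8 rises to a double bond. In the nitroalkene, C5-C1 drops to a single bond. The product `C[C@@:1]1([N+](=O)[O-])[CH2:5][C@H:4]2[CH:7]=[CH:8][C@@H:6]1O2` is a bicycle with an oxygen bridge between C4 and C6. With all labels in place the step reads `o1[cH:4][cH:7][cH:8][cH:6]1.C[C:1]([N+](=O)[O-])=[CH2:5]>>C[C@:1]1([N+](=O)[O-])[C@H:6]2O[C@H:4]([CH:7]=[CH:8]2)[CH2:5]1`.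

At the saddle point the reacting atoms C1, C5, C4, C7, C8 and C6 make up a ring of six atoms, and the approach that was located is the exo one. The saddle point and the minima on both sides of it were optimised at B3LYP-D3(BJ)/def2-SVP in the gas phase. The other levels are single points on those structures.

What I want to know as a synthetic chemist is plain. How high is the barrier of this cycloaddition? What does the step give back once both bonds are closed? And by how much does the barrier differ when it is taken at another level?

A word on bookkeeping before any energy: barriers are counted from the separated molecules; unless something else is named they are given in electronic energy, in the gas phase, at B3LYP-D3(BJ)/def2-SVP.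

For the height of the saddle point, the barrier in electronic energy above the separated molecules in the gas phase, always with the saddle point and the minima on both sides as optimised at B3LYP-D3(BJ)/def2-SVP, comes to 15.2 kcal/mol at B3LYP-D3(BJ)/def2-SVP, 13.8 kcal/mol at B3LYP-D3(BJ)/6-31G(d) and 17.5 kcal/mol at ωB97X-D/def2-SVP.

Now the energy of the product side against the starting materials. At the geometry's own level the calculation finds a reaction energy in electronic energy between the separate, relaxed molecules of the two sides at B3LYP-D3(BJ)/def2-SVP in the gas phase that comes to -9.9 kcal/mol. The second level yields a reaction energy in electronic energy between the separate, relaxed molecules of the two sides at B3LYP-D3(BJ)/6-31G(d)//B3LYP-D3(BJ)/def2-SVP in the gas phase that comes to -11.8 kcal/mol. The third level comes out with a reaction energy in electronic energy between the separate, relaxed molecules of the two sides at ωB97X-D/def2-SVP//B3LYP-D3(BJ)/def2-SVP in the gas phase that comes to -15.9 kcal/mol.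

That leaves the shifts of the barrier against the geometry's own level, in the same order of levels. In electronic energy in the gas phase, the change from B3LYP-D3(BJ)/def2-SVP to B3LYP-D3(BJ)/6-31G(d)//B3LYP-D3(BJ)/def2-SVP lowers the barrier, counted from the separated molecules, by 1.3 kcal/mol. In electronic energy in the gas phase, the change from B3LYP-D3(BJ)/def2-SVP to ωB97X-D/def2-SVP//B3LYP-D3(BJ)/def2-SVP raises the barrier, counted from the separated molecules, by 2.3 kcal/mol.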